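`[H]/N=C\[N@+:4]1(O)[CH-:1][C@H:3]1C`

A hydroxyl group and an imine arm, one carbon long and ending in a nitrogen with one hydrogen, sit on N4, a methyl group sits on C3, and C1 carries one hydrogen alone: `[H]/N=C\[N@+:4]1(O)[CH-:1][C@H:3]1C>>[H]/N=C\[N:4](O)/[CH:1]=[CH:3]\C`. What changes in this step is this: a carbon-nitrogen bond breaks and a carbon-carbon single bond becomes a double bond; the class of this step holds steps that start from one molecule, taken from a public data set and computed anew, that share one pattern of such changes with it. Membership goes by the changing bonds and by which of them share an atom, not by what else the molecule bears; the largest member has 10 non-hydrogen atoms. The reactant is a three-membered ring of N4, C1 and C3. N4 carries a formal positive charge, C1 carries a formal negative charge, and the molecule is overall neutral. The ring atoms N4 and C3 are drawn as stereocentres, and C3 holds one hydrogen beside its methyl group. The arm on N4 joins it through a carbon that bears one hydrogen and a carbon-nitrogen double bond. In the step N4-C3 breaks, which opens the ring, and C1-C3 rises to a double bond. The formal charges on N4 and C1 are gone in the product, an open-chain molecule. New in it is the double bond between C1 and C3: C1 now bears N4 and one hydrogen, C3 the methyl group and one hydrogen, and N4 the hydroxyl group, the arm and C1. On geometries from B3LYP-D3(BJ)/def2-SVP throughout: electronic energies in the gas phase, with barriers from the minimum at the reactant end of the path. From B3LYP-D3(BJ)/def2-SVP to ωB97M-V/def2-TZVP this step's barrier goes from 7.7 kcal/mol to 11.2 kcal/mol: by +3.5 kcal/mol. Its class, 87 steps computed alike, has a median of +2.2 kcal/mol for that change, with eight of ten from +0.6 kcal/mol to +4.3 kcal/mol: this step lies inside that span. What carries over to a next step computed alike is the barrier at B3LYP-D3(BJ)/def2-SVP plus the class's median, with an allowance of 2.1 kcal/mol, as an estimate of the barrier at ωB97M-V/def2-TZVP: the sum lay that near in eight of ten or more of the steps counted. This step's own barriers, 7.7 kcal/mol at B3LYP-D3(BJ)/def2-SVP and 11.2 kcal/mol at ωB97M-V/def2-TZVP, differ by 3.5 kcal/mol; the sum with the median, 9.9 kcal/mol, is 1.3 kcal/mol off, within the allowance. The 87 steps counted include this step.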